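Bonds first, and we read them by their labels off the reaction as drawn: `C=C1CC[C@H]2C(C)(C)[C@H](O)CC[C@]2(C)[C@@H]1C[C@@H]1CCC(=C)[C@H](CC/C(C)=C/CO)[C:4]1C.N#C[CH:6]=[CH2:1]>>C=C1CC[C@H]2C(C)(C)[C@H](O)CC[C@]2(C)[C@@H]1C[C@@H]1CCC(=C)[C@H](CC/C(C)=C/CO)[C@@:4]1(C)[CH2:1][CH:6]C#N`. One bond forms, C4-C1, and no bond breaks. C1-C6 becomes single. The change drawn is an attack of a carbon radical on an alkene bearing an acceptor group.

Now we look at what sits on the reacting atoms. In the substrate C4 is the radical carbon: it carries a methyl group and two ring carbons, and in the product it has four carbon neighbours. In the acrylonitrile C1 is the methylene end of the double bond, and C6 carries the cyano group. In the product C6 is the radical carbon, bonded to C1 and to the carbon of the cyano group.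

How close do C4 and C1 stand at the saddle point? And how far has C1-C6 stretched there, set beside the reactants and the product? The calculation finds C4-C1 of length 2.30 Å at the transition state, beside C1-C6 measuring 1.36 Å in the transition state. For comparison we put up a C1-C6 distance of 1.33 Å at the path's start and a C1-C6 distance of 1.49 Å at the product end of the path. The new bond itself shows a C4-C1 distance of 1.57 Å at the end of the path.

We come to the energies, and gas-phase free energy (low modes treated after Grimme, at 298 K and 1 atm) is meant, counted from the complex of the two partners. The origin of the energies and coordinates is a neural network potential, OrbMol v2. How high is the climb, and where does the step finish? The climb comes out as a 7.4 kcal/mol barrier. The step as drawn closes with a -15.4 kcal/mol reaction energy, from one end of the path to the other. The barrier is counted from a single arrangement and conformer of the partners, and a lower one is not ruled out. The potential approximates ωB97M-V with def2-TZVPD.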